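The forecaster thought of the ring nitrogen as the main activator on seeing these structures: `c1(cn[c:1]([Cl:8])c(c1)Cn1nnc(c1)/C=N/NC(c1ccc(C(F)(F)F)cc1)=O)-c1ccc(cc1)C.c1c[c:9](ccc1F)[O-:4]>>c1cc(-c2cn[c:1]([O:4][c:9]3ccc(F)cc3)c(c2)Cn2nnc(/C=N/NC(=O)c3ccc(C(F)(F)F)cc3)c2)ccc1C.[Cl-:8]`.

The change drawn is an attack by an anion at a halogen-bearing aromatic carbon.

C1 is a carbon of a pyridine ring, bonded to the ring nitrogen and to Cl8. The ring carbon on its other side carries a methylene group tied to a triazole, and that arm carries an acyl hydrazone with a trifluoromethyl group on its outer benzene ring. The pyridine also bears a tolyl group. The anion has its oxygen O4 on C9 of a benzene ring, with fluorine opposite. Two bonds change as drawn: C1-O4 forms and C1-Cl8 breaks.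

The forecaster reasoned that this ring would be a poor acceptor, having no nitro-type group. It judged that the 4-fluorophenoxide would be a mediocre nucleophile. It pictured one concerted event, with the attack and the loss of chloride coupled. The acidic hydrazone hydrogen was expected to bind the phenoxide strongly ahead of the attack. The forecaster reasoned that the anion would lose part of that binding on reaching C1, and that this would raise the barrier. A poor acceptor and a mediocre nucleophile should mean a late approach, with oxygen close in on C1 at the saddle point. The forecaster thought chloride a good leaving group, and it expected C1-Cl8 to be clearly stretched at that point.

Now to what the molecules do in the calculation.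

OrbMol v2 (a neural network potential) gave the energies and coordinates.

For the energies, the scale is gas-phase electronic energy, from the partners' complex, except where stated.

How high is the climb? Attack at C1 costs a 16.1 kcal/mol barrier. The path was traced from a single initial conformer.

The blind forecast of 23.0 kcal/mol for the barrier lies 6.9 kcal/mol over the calculated value.

The step as a whole comes with a reaction energy that comes to -20.5 kcal/mol from start to end of the path, where the products remain together as one complex.

Next, the bonds themselves, where the charges and the Wiberg bond orders are those of GFN2-xTB.

For the new bond, the optimised structures give C1-O4 of length 1.36 Å at the product end of the path and C1-O4 at 1.81 Å at the transition state.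

The guess of 1.85 Å for C1-O4 is 0.04 Å longer than the calculated value.

The same bond carries a bond order of 0.46 for C1-O4. On the other side of the oxygen, the link to the fluorinated ring shows a bond order of 1.18 for C9-O4.

As for the two partners, the 4-fluorophenoxide has given up charge at the transition state; the substrate has taken up charge at the transition state.

The bond to chlorine carries a bond order of 0.88 for C1-Cl8 in the transition structure. Its two lengths are C1-Cl8 at 1.75 Å at the reactant end and C1-Cl8 at 1.81 Å at the transition state.

The forecast of 2.10 Å for C1-Cl8 is 0.29 Å longer than the calculated value. The potential imitates ωB97M-V in def2-TZVPD. One shift fitted to DFT on like steps lowered the energy of the saddle point by three tenths of a kcal/mol.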